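Start with me at the reactant end of the path, before any bond has started to change, and read the whole step as drawn: `FC(F)(F)[C:5]#[N+:8][O-:9].CO/[CH:3]=[CH:4]/[N+](=O)[O-]>>CO[C@H:3]1[C:5](C(F)(F)F)=[N:8][O:9][C@@H:4]1[N+](=O)[O-]`. The step drawn here, read from left to right, is a 1,3-dipolar cycloaddition of a nitrile oxide to an alkene.

So what are you looking at? On the left stand two separate molecules. The nitrile oxide, `[O-:9][N+:8]#[C:5]C(F)(F)F`, has three reacting atoms in a row: C5, joined by a triple bond to N8, and N8, joined by a single bond to O9. N8 carries a formal plus charge and O9 a formal minus charge. C5 bears a trifluoromethyl group, with three fluorines on one carbon, and that group stays out of the list of changing bonds.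

Now the alkene, `CO/[CH:3]=[CH:4]/[N+](=O)[O-]`. Its double bond lies between C3 and C4, and each of these two carbons carries one hydrogen. C3 bears a methoxy group, so an oxygen stands directly on this reacting carbon. C4 bears a nitro group, so a nitrogen stands directly on this reacting carbon, and that nitrogen has formal charges of its own, plus on the nitrogen and minus on one of its oxygens.

Which atom meets which? Read the labels on the right-hand side. C5 is bonded to C3 there, and O9 is bonded to C4. So two bonds form, C5-C3 and O9-C4, one at each end of the carbon, nitrogen and oxygen row.

What becomes of the bonds already present? C3-C4 drops to a single bond. C5-N8 is drawn triple on the left and double on the right. O9-N8 is drawn single on both sides. The formal charges on N8 and O9 are gone from the product as drawn, while the nitro group keeps its own.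

And the product? Go round it: C3 to C5, C5 to N8, N8 to O9, O9 to C4, C4 back to C3. That is a ring of five atoms. The methoxy group is still on C3, the trifluoromethyl group on C5 and the nitro group on C4. So the carbon with the methoxy group is joined to the carbon with the trifluoromethyl group, and the carbon with the nitro group is joined to O9. C3 and C4 each now have four different neighbours, and the product is drawn with a defined configuration at both.

Between the two ends of the path lies the saddle point, where the reacting atoms C3, C4, C5, N8 and O9 form a ring of five atoms. How far have the two new bonds come there, and where does that place this step among its like?

How far a bond has come means the share that it has made of its change in Wiberg bond order between the path's two ends; energies are electronic, at B3LYP-D3(BJ)/def2-SVP, in the gas phase, counted from the complex of the two partners. The step has a barrier of 18.7 kcal/mol and a reaction energy of -30.9 kcal/mol. The saddle point in numbers: C5-C3 2.05 Å (bond order 0.38) and O9-C4 2.35 Å (bond order 0.22). The 1,461 steps of its class, computed alike, have a median of 26% for how far the two forming bonds have come at the saddle point, and eight of ten lie between 21% and 31%; here it is 31% on the mean: this step lies at the upper edge of that span. Of these steps the half with a reaction energy of -34.6 kcal/mol or under has its saddle points at a median of 24%, the other half at 29%: in this class the bonds have come less far at the saddle points of the more downhill steps; this step is of the less downhill half. Beside two other classes computed alike, from the most downhill on, each with its median reaction energy and the median of how far the bonds have come at its saddle points: this step's class, 1,461 steps: -34.6 kcal/mol, 26%; a rearrangement of an isocyanide to a nitrile, 195 steps: -19.3 kcal/mol, 61%; an electrocyclic ring opening of a cyclobutene, 210 steps: -9.5 kcal/mol, 45%. For steps of this kind the more reliable ωB97M-V/def2-TZVP puts the reaction energy about 10 kcal/mol lower than B3LYP-D3(BJ)/def2-SVP does, which would make it about -41 kcal/mol for this step. At ωB97M-V/def2-TZVP the median reaction energy for this step's class would be about -45 kcal/mol in place of -34.6 kcal/mol.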